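`O=[C:7]=[C:1](Cl)Cl.CC(C)(Cl)[C:4]#[CH:3]`

Two bonds have to be made here, C1-C4 and C7-C3, and the drawing shows both: `O=[C:7]=[C:1](Cl)Cl.CC(C)(Cl)[C:4]#[CH:3]>>CC(C)(Cl)[C:4]1=[CH:3][C:7](=O)[C:1]1(Cl)Cl`. Nothing comes apart outright. C1-C7 drops to a single bond, and C3-C4, a triple bond on the left, ends as a double bond. C7 carries the oxygen, C1 carries the two chlorines, C3 carries the hydrogen, and C4 carries the carbon with two methyl groups and a chlorine. The product is a four-membered ring with a ketone group right next to the carbon bearing two chlorines.

As drawn, from left to right, this step is a [2+2] cycloaddition of a ketene with an alkyne to a cyclobutenone.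

How high is the climb from the two molecules to the saddle point? And how far does that one figure move with the kind of energy quoted, with the method, and with the surrounding medium?

A barrier needs a reference before it means anything. Here the level is ωB97M-V/def2-TZVP//B3LYP-D3(BJ)/def2-SVP in the gas phase, energies are told in electronic energy and a barrier is measured from the separated molecules, save where something else is named. On that footing the step has a barrier of 15.0 kcal/mol at ωB97M-V/def2-TZVP//B3LYP-D3(BJ)/def2-SVP in the gas phase, in electronic energy, above the separated molecules.

Now go through the kinds of energy in turn. Zero-point energy brings a barrier of 15.1 kcal/mol at ωB97M-V/def2-TZVP//B3LYP-D3(BJ)/def2-SVP in the gas phase, in electronic energy with zero-point energy, above the separated molecules. Enthalpy brings a barrier of 14.9 kcal/mol at ωB97M-V/def2-TZVP//B3LYP-D3(BJ)/def2-SVP in the gas phase, in enthalpy, above the separated molecules. The figure that goes into a rate constant is the gap between the saddle point and the starting molecules at a given temperature, with thermal motion counted in. In its harmonic form the step has a barrier of 26.8 kcal/mol at ωB97M-V/def2-TZVP//B3LYP-D3(BJ)/def2-SVP in the gas phase, in free energy (harmonic, 1 atm), above the separated molecules. Seen from the level of the geometries, the barrier, counted from the separated molecules, rises by 11.8 kcal/mol when free energy (harmonic, 1 atm) takes the place of electronic energy at B3LYP-D3(BJ)/def2-SVP in the gas phase. A different treatment of the low modes brings a barrier of 28.1 kcal/mol at ωB97M-V/def2-TZVP//B3LYP-D3(BJ)/def2-SVP in the gas phase, in free energy (low modes after Grimme, 1 atm), above the separated molecules. A change of standard state brings a barrier of 24.9 kcal/mol at ωB97M-V/def2-TZVP//B3LYP-D3(BJ)/def2-SVP in the gas phase, in free energy (harmonic, 1 M), above the separated molecules for the harmonic case and a barrier of 26.2 kcal/mol at ωB97M-V/def2-TZVP//B3LYP-D3(BJ)/def2-SVP in the gas phase, in free energy (low modes after Grimme, 1 M), above the separated molecules for the other treatment.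

Now hold the structures still and swap the method. One set of structures, the saddle point and the minima on both sides as optimised at B3LYP-D3(BJ)/def2-SVP, gives a barrier in electronic energy above the separated molecules in the gas phase of 8.7 kcal/mol at B3LYP-D3(BJ)/def2-SVP, 15.4 kcal/mol at B3LYP/6-31G(d), 11.5 kcal/mol at B3LYP-D3(BJ)/def2-TZVP, 13.1 kcal/mol at M06-2X/6-311+G(d,p) and 15.0 kcal/mol at ωB97M-V/def2-TZVP. Set against the geometry's own level, going from B3LYP-D3(BJ)/def2-SVP to B3LYP-D3(BJ)/def2-TZVP//B3LYP-D3(BJ)/def2-SVP, in electronic energy in the gas phase, raises the barrier, counted from the separated molecules, by 2.8 kcal/mol. In the same comparison, going from B3LYP-D3(BJ)/def2-SVP to M06-2X/6-311+G(d,p)//B3LYP-D3(BJ)/def2-SVP, in electronic energy in the gas phase, raises the barrier, counted from the separated molecules, by 4.4 kcal/mol, and going from B3LYP-D3(BJ)/def2-SVP to B3LYP/6-31G(d)//B3LYP-D3(BJ)/def2-SVP, in electronic energy in the gas phase, raises the barrier, counted from the separated molecules, by 6.7 kcal/mol.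

Solvent is the last question: what does a surrounding continuum do to the climb? For one solvent, at B3LYP-D3(BJ)/def2-SVP, in electronic energy, a conductor-like polarizable continuum model of toluene in place of the gas phase moves the barrier, counted from the separated molecules, by 0.8 kcal/mol: the two values count as about the same. With a second model of that solvent, at B3LYP-D3(BJ)/def2-SVP, in electronic energy, the SMD (solvation model based on density) continuum model of toluene in place of the gas phase lowers the barrier, counted from the separated molecules, by 1.7 kcal/mol. For another solvent, at B3LYP-D3(BJ)/def2-SVP, in electronic energy, a conductor-like polarizable continuum model of acetonitrile in place of the gas phase lowers the barrier, counted from the separated molecules, by 1.5 kcal/mol. With its second model, at B3LYP-D3(BJ)/def2-SVP, in electronic energy, the SMD (solvation model based on density) continuum model of acetonitrile in place of the gas phase lowers the barrier, counted from the separated molecules, by 2.9 kcal/mol.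

Where does the step lead? The path ends with a -54.5 kcal/mol reaction energy at B3LYP-D3(BJ)/def2-SVP in the gas phase, in electronic energy, between the minima at the two ends of the path. The same path has a -53.7 kcal/mol reaction energy at ωB97M-V/def2-TZVP//B3LYP-D3(BJ)/def2-SVP in the gas phase, in electronic energy, between the minima at the two ends of the path.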